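`C[C:6](=[CH2:4])[CH-:3][N+:5](C1CCC1)=[CH2:1]>>C[C:6]1=[CH:3][N:5](C2CCC2)[CH2:1][CH2:4]1`

`C[C:6](=[CH2:4])[CH-:3][N+:5](c1ccc(C#N)cc1)=[CH2:1]>>C[C:6]1=[CH:3][N:5](c2ccc(C#N)cc2)[CH2:1][CH2:4]1`

The two reactions drawn here belong to one class: read from left to right, each is a 1,5-electrocyclisation of a C-vinyl azomethine ylide.

Both the cyclobutyl member and the 4-cyanophenyl member are built on the same chain of five atoms: C1, N5, C3, C6, C4. C1 is a methylene end joined to N5 by a double bond, and N5 carries the formal positive charge. C3 is a carbon with one hydrogen and the formal negative charge, bonded to N5 and to C6. C6 carries a methyl group and is double-bonded to C4, the other methylene end. The two ends of the chain join: C1-C4 forms, and that is the one new bond. No bond breaks. N5-C1 drops to a single bond, C6-C4 drops to a single bond, and C3-C6 rises to a double bond. The group on N5 is the one change. The cyclobutyl member has a four-membered carbon ring there, attached through one ring carbon. The 4-cyanophenyl member has a benzene ring there, with a cyano group on the ring carbon opposite the one bonded to N5. This group sits directly on N5, next to C1. Each product is a neutral five-membered ring of N5, C1, C4, C6 and C3, with the methyl group on C6 and the member's group on N5.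

All barriers here are electronic energies from one level, B3LYP-D3(BJ)/def2-SVP; at 1.0 kcal/mol or less a gap counts as too close to call; a barrier means, for both members, the height above the reactant at its lowest located minimum; the energies in both media rest on the geometries optimised in the gas phase.

For the cyclobutyl member the barrier in the gas phase is 10.1 kcal/mol, for the 4-cyanophenyl member it is 7.4 kcal/mol, a gap of 2.7 kcal/mol with the 4-cyanophenyl member as the lower.

In a conductor-like polarizable continuum model of toluene the calculation gives 10.3 kcal/mol for the cyclobutyl member and 7.3 kcal/mol for the 4-cyanophenyl member, a gap of 3.0 kcal/mol with the 4-cyanophenyl member as the lower.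

Set against the gas phase, the conductor-like model of toluene moves the cyclobutyl member's barrier by +0.2 kcal/mol and the 4-cyanophenyl member's by -0.1 kcal/mol; taken as the 4-cyanophenyl member's barrier less the cyclobutyl member's, the gap is -2.7 kcal/mol in the gas phase and -3.0 kcal/mol in the conductor-like model of toluene, a move of 0.3 kcal/mol.

Over 141 counted pairs, made of 99 reactions of this class, 0.2 kcal/mol is the median size of a barrier's move and 0.2 kcal/mol that of a gap's; eight of ten gaps move by 0.5 kcal/mol or less; counted over the 72 pairs whose gap is called in the gas phase: the same order in the conductor-like model of toluene in 62, the other order in none, too close to call in 10; this pair is among those counted.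

When a further pair of the class is taken up, carry the gap over from the gas phase to the conductor-like model of toluene unchanged and allow 0.5 kcal/mol, which covers eight cases of ten; a barrier's own median move, 0.2 kcal/mol, does not exceed a gap's 0.2 kcal/mol; how true the continuum model is lies outside these numbers.

With 0.3 kcal/mol, the move of this pair's gap lies within the allowance of 0.5 kcal/mol; the 4-cyanophenyl member has the lower barrier in the gas phase and in the conductor-like model of toluene alike: the order holds.

How often such an estimate holds was counted on some computed cases of the class; for further cases it may hold less often.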